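The partner common to both reactions, `Cl[C:9]#[N+:2][N-:3]c1ccccc1`, carries a chlorine on its carbon end C9 and a phenyl group on its nitrogen end N3, with N2 between them. The alkyne `C[C:5]#[C:1]C(F)(F)F` has a methyl group on C5 and a trifluoromethyl group on C1; in the methoxy member the alkyne is `C[C:5]#[C:1]OC`, with a methoxy group on C1 and the methyl group again on C5. The trifluoromethyl member is drawn as `Cl[C:9]#[N+:2][N-:3]c1ccccc1.C[C:5]#[C:1]C(F)(F)F>>C[c:5]1[n:3](-c2ccccc2)[n:2][c:9](Cl)[c:1]1C(F)(F)F`. In both members C9 bonds to C1 and N3 bonds to C5, closing a ring of five atoms. The one group that changes stands on an atom that gains a bond, and in the product it sits next to the carbon that bears the chlorine.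

The forecaster reasoned that the chlorine on C9 would make the nitrile imine electrophilic. A methoxy group on C1 was thought to push electron density into the triple bond, and that alkyne should suit such a partner well. The forecaster judged the trifluoromethyl alkyne to be electron-poor and expected a weaker interaction with the nitrile imine. The trifluoromethyl group and the chlorine should repel each other at the forming C9-C1 contact. The forecaster concluded that the methoxy member would have the lower barrier by a clear gap.

Barriers are counted from the complex of the two partners; unless something else is named they are given in electronic energy, in the gas phase, at ωB97M-V/def2-TZVP//B3LYP-D3(BJ)/def2-SVP. The blind forecast that the methoxy member would have the lower barrier does not hold: the barrier in electronic energy above the complex of the two partners at ωB97M-V/def2-TZVP//B3LYP-D3(BJ)/def2-SVP in the gas phase for the methoxy member, 11.7 kcal/mol, is higher than that for the trifluoromethyl member, 8.3 kcal/mol. On the size of the separation, the blind forecast of 3.0 kcal/mol for the gap by which the methoxy member would lie below the other, both barriers taken in electronic energy above the complex of the two partners at ωB97M-V/def2-TZVP//B3LYP-D3(BJ)/def2-SVP in the gas phase, came out 6.4 kcal/mol too large. In the calculation, the barrier in electronic energy above the complex of the two partners at ωB97M-V/def2-TZVP//B3LYP-D3(BJ)/def2-SVP in the gas phase of the methoxy member lies 3.4 kcal/mol above that of the trifluoromethyl member. A second pair of barriers belongs to the optimised structures themselves. The trifluoromethyl member has a barrier of 7.1 kcal/mol in electronic energy above the complex of the two partners at B3LYP-D3(BJ)/def2-SVP in the gas phase for the trifluoromethyl member. The methoxy member comes to a barrier of 9.8 kcal/mol in electronic energy above the complex of the two partners at B3LYP-D3(BJ)/def2-SVP in the gas phase for the methoxy member.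

The group stands on C1. The next bond to ask about is C9-C1. C9-C1 at the transition state of the trifluoromethyl member, 2.37 Å, is longer than that bond at the transition state of the methoxy member, 2.32 Å. The other forming bond joins N3 to C5, the carbon that bears the methyl group. N3-C5 at the transition state of the methoxy member, 2.73 Å, is longer than that bond at the transition state of the trifluoromethyl member, 2.59 Å. How far have the two bonds come? The bond orders are of Wiberg's kind, in the IAO basis, at B3LYP-D3(BJ)/def2-SVP. By this gauge, the mean share of their change in bond order that the two forming bonds have made at the transition state of the trifluoromethyl member, 12%, and that at the transition state of the methoxy member, 12%, are about the same. The transition state is early in both members. C9-C1 and N3-C5 are about equally far along at the transition state of the trifluoromethyl member. On how evenly the two bonds change, the synchronicity at the transition state of the methoxy member, 0.75, is smaller than that at the transition state of the trifluoromethyl member, 0.83. For the whole step, the reaction energy in electronic energy between the minima at the two ends of the path at ωB97M-V/def2-TZVP//B3LYP-D3(BJ)/def2-SVP in the gas phase for the trifluoromethyl member, -113.0 kcal/mol, and that for the methoxy member, -113.4 kcal/mol, are about the same.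

Does the N3-C5 distance at the transition state go along with the barrier here?

In this pair the lower barrier in electronic energy above the complex of the two partners at ωB97M-V/def2-TZVP//B3LYP-D3(BJ)/def2-SVP in the gas phase goes with the shorter N3-C5 distance at the transition state.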